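Which bonds change in `COC/[CH:1]=[CH:3]/[CH2:7][SiH:4](C)C>>COC[C@H:1]([CH:3]=[CH2:7])[SiH:4](C)C`, and what can be said of the barrier of this step?

The bond that has to be made is Si4-C1, and the bond that has to be broken is Si4-C7. The step drawn here, read from left to right, is a 1,3-silyl shift of an allylsilane.

Let us read the reactant from its left end. A methyl group sits on an oxygen, and that oxygen is joined to a methylene carbon; this methoxymethyl group stands on C1. C1 carries one hydrogen and is double-bonded to C3, which carries one hydrogen as well, and this double bond is drawn trans. C3 is joined by a single bond to C7, a methylene carbon, and C7 is bonded to Si4. Si4 carries two methyl groups and one hydrogen, which makes it a dimethylsilyl group.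

The three carbons C1, C3 and C7 are the allyl unit of this allylsilane. Si4 is attached to C7 at one end of that unit, and its new partner C1 lies at the other end, with C3 between them. The methoxymethyl group keeps all its bonds, and so do the two methyl groups and the hydrogen on Si4.

In the product, Si4-C1 is the new bond, C3-C1 drops to a single bond and C7-C3 rises to a double bond. C7 is now the methylene end of a vinyl group and bears no silicon. C1 now bears the dimethylsilyl group, the vinyl group, the methoxymethyl group and its hydrogen: four different groups, so C1 is a stereocentre, drawn as one of its two mirror forms.

Counted from the reactant at its lowest located minimum: electronic energies, gas phase, geometries from B3LYP-D3(BJ)/def2-SVP throughout. This step's barrier is 52.9 kcal/mol at B3LYP/def2-SVP and 50.7 kcal/mol at B3LYP-D3(BJ)/def2-SVP: it moves by -2.2 kcal/mol. In its class, 34 steps computed alike, the same change comes to -1.9 kcal/mol in the median and to between -2.8 kcal/mol and -0.3 kcal/mol in eight of ten: this step lies inside that span. For a next step of this class computed alike: add the class's median to the barrier at B3LYP/def2-SVP and allow for 1.6 kcal/mol: so near the sum came to the barrier at B3LYP-D3(BJ)/def2-SVP in eight of ten or more of these steps. Tried on this step: 51.0 kcal/mol expected, 50.7 kcal/mol found at B3LYP-D3(BJ)/def2-SVP: off by 0.3 kcal/mol, inside the allowance.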